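Begin at the reactant end of the path, before any bond has started to change. Read the step as drawn: `C/[N:3]=[N+:4](\C)[N-:6]C(=O)C(F)(F)F.C/[CH:7]=[CH:2]/CC#N>>C[N:3]1[N:4](C)[N:6](C(=O)C(F)(F)F)[C@H:2](CC#N)[C@H:7]1C`. As drawn, from left to right, this step is a 1,3-dipolar cycloaddition of an azimine to an alkene.

What do you have in front of you at this end? Two separate molecules. The azimine is `C/[N:3]=[N+:4](\C)[N-:6]C(=O)C(F)(F)F`, and the alkene is `C/[CH:7]=[CH:2]/CC#N`.

Take the azimine. Its three nitrogen atoms form an open chain: N3, N4, N6. N3 carries a methyl group and is joined to N4 by a double bond. N4 carries a second methyl group and the formal positive charge. N6 is joined to N4 by a single bond and carries the formal negative charge. N6 also bears a trifluoroacetyl group, whose carbonyl carbon is attached directly to N6 and carries a trifluoromethyl group.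

Now the alkene. C7 and C2 share the double bond, drawn trans, and each carries one hydrogen. C7 bears a methyl group. C2 bears a methylene group, and that methylene carries the cyano group.

Which end of the nitrogen chain meets which carbon? In the step as drawn, N3 goes to C7 and N6 goes to C2. So N3-C7 forms and N6-C2 forms: two new bonds, one at each terminal nitrogen of the chain. And the central nitrogen? N4 takes no new bond and keeps its methyl group.

What becomes of the double bonds? N3-N4 drops to a single bond, and C7-C2 drops to a single bond. Neither pair of atoms comes apart.

Now look at the other end of the path. The product is `C[N:3]1[N:4](C)[N:6](C(=O)C(F)(F)F)[C@H:2](CC#N)[C@H:7]1C`. It holds a five-membered ring of three nitrogen atoms and two carbon atoms, and as drawn it bears no formal charge. Walk round the ring: N3, N4, N6, C2, C7, and back to N3. N3, with its methyl group, is now bonded to C7, with its methyl group. N6, with its trifluoroacetyl group, is now bonded to C2, with its methylene group and the cyano group beyond it.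

The transition state between these two ends has the endo shape.

A bond's progress is the share made of its change in Wiberg bond order from end to end of the path; the energies, electronic, in the gas phase, at B3LYP-D3(BJ)/def2-SVP, count from the complex of the two partners. 14.4 kcal/mol up to the saddle point, -26.7 kcal/mol from end to end of the path. At the saddle point N3-C7 measures 2.04 Å (bond order 0.45) and N6-C2 measures 2.13 Å (bond order 0.36). There the two forming bonds have come 42% of their way on the mean; in its class, 45 steps computed alike, the median is 39% and eight of ten lie between 35% and 41%: this step lies at the upper edge of that span, within a point of its end. Up to a reaction energy of -26.9 kcal/mol, their median, these steps make up the more downhill half, with saddle points at a median of 38%; the other half at 40%: in this class the bonds have come less far at the saddle points of the more downhill steps; this step is of the less downhill half. Beside two other classes computed alike, from the most downhill on, each with its median reaction energy and the median of how far the bonds have come at its saddle points: a 1,3-dipolar cycloaddition of a sulfine (a thiocarbonyl oxide) to an alkyne, 405 steps: -57.5 kcal/mol, 30%; this step's class, 45 steps: -26.9 kcal/mol, 39%; a 1,3-shift of a silyl group from nitrogen to oxygen, 46 steps: +9.2 kcal/mol, 51%. In this step's class the bonds have come within 4 points of the class's median in eight of ten or more of the steps: so much to allow for on a next step of the class; less far the more downhill that next step is. At the more reliable ωB97M-V/def2-TZVP the median reaction energy for the 1,3-dipolar cycloaddition of a sulfine to an alkyne would be about -50 kcal/mol in place of -57.5 kcal/mol.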